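Student: How high is the barrier when `C=NC(N)C(N)=C=N` closes to a ring of four atoms, and how near did a forecast made from the drawings alone come?

Start with what the forecaster could see. It had the two drawn structures, `NC([N:1]=[CH2:4])[C:3](N)=[C:5]=[NH:7]` and `[H]/[N:7]=[C:5]1\[N:1]([CH2-:4])[C@H](N)[C:3]1=[NH2+]`, the list of bonds that change, and the name of the method and the medium. It had no energy, no distance and no bond order from the calculation.

The drawings tell this much to anyone. N1 carries a double bond to the methylene carbon C4. C5 is the middle carbon of a cumulated unit, doubly bonded to C3 on one side and to N7 on the other. In the product C5-N1 forms, and this new bond closes a ring of four atoms. Nothing breaks. The product as drawn bears a negative formal charge on C4 and a positive one on the nitrogen attached to C3.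

The forecaster reasoned that attack of N1 on C5 should be sensible, since it thought the middle carbon of the cumulated unit to be electrophilic. It expected a cost from the awkward approach that closing so small a ring would demand. The forecaster held that the separated charges of the product would weigh more, since no solvent would be there to steady them. It expected the product to lie above the neutral reactant. The forecaster concluded that the barrier should be high and that the transition state should come late. It also expected C5-N1 to be short already at that point.

Now the calculation, geometry before energy. At the saddle point it gives a C5-N1 distance of 1.75 Å at the transition state, and at the end of the closure a C5-N1 distance of 1.45 Å at the product end of the path. A word on terms: by bond order is meant the Wiberg bond order in the IAO basis, by charge the IAO charge, at B3LYP-D3(BJ)/def2-SVP. The calculation gives a bond order of 0.55 for C5-N1 at the transition state, and C5-N1 has made 57% of its change in bond order. The neighbouring bonds of the reacting unit show a bond order of 1.76 for C4-N1, a bond order of 1.43 for C5-C3 and a bond order of 1.78 for C5-N7. For the charges the calculation gives -0.26 e on N1 at the reactant end of the path and 0.13 e on C5. At the saddle point it gives -0.12 e on N1 at the transition state and 0.17 e on C5. As for the course of the path, the path runs in one stage.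

For the energies a convention is needed: barriers are counted from the minimum at the reactant end of the path; unless something else is named they are given in electronic energy, in the gas phase, at ωB97M-V/def2-TZVP//B3LYP-D3(BJ)/def2-SVP. The calculation gives a barrier of 28.3 kcal/mol in electronic energy above the minimum at the reactant end of the path at ωB97M-V/def2-TZVP//B3LYP-D3(BJ)/def2-SVP in the gas phase. For the whole step it gives a reaction energy of 21.5 kcal/mol in electronic energy between the minima at the two ends of the path at ωB97M-V/def2-TZVP//B3LYP-D3(BJ)/def2-SVP in the gas phase.

Now the guesses, one by one. On the forming bond: the blind forecast of 1.78 Å for C5-N1 at the transition state came out 0.03 Å too long, which counts as a hit. On the place of the saddle point along the path: the blind forecast that the transition state would be late does not hold: the transition state is central. On the height of the climb: the blind forecast of 32.0 kcal/mol for the barrier in electronic energy above the minimum at the reactant end of the path at ωB97M-V/def2-TZVP//B3LYP-D3(BJ)/def2-SVP in the gas phase came out 3.7 kcal/mol too high.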